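`CN(C)C(=O)[C@H:3]([CH3:9])[O:2][C:6](C(F)(F)F)=[O:4]>>CN(C)C(=O)[CH:3]=[CH2:9].FC(F)(F)[C:6](=[O:2])[OH:4]`

`COC(=O)[C@@H:3]([CH3:9])[O:2][C:6](C(F)(F)F)=[O:4]>>COC(=O)[CH:3]=[CH2:9].FC(F)(F)[C:6](=[O:2])[OH:4]`

The pair shown is made of two reactions of a single class: each time, from left to right as drawn, an ester pyrolysis (syn elimination of an acid from a carboxylic or carbonic ester).

Same in both: one ester on the left-hand side, with the trifluoroacetyl group on O2 and the methyl carbon C9 on C3, and two molecules on the right-hand side. One of those two is trifluoroacetic acid each time. The other is dimethylacrylamide for the 1-(dimethylcarbamoyl)ethyl member and methyl acrylate for the 1-(methoxycarbonyl)ethyl member.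

Bond changes, told once for both members: H9-O4 is the new bond, and H9-C9 and C3-O2 are lost. C9-C3 rises to a double bond, O2-C6 rises to a double bond, and C6-O4 drops to a single bond.

The one group that changes sits on C3: a dimethylcarbamoyl group in the 1-(dimethylcarbamoyl)ethyl member, a methoxycarbonyl group in the 1-(methoxycarbonyl)ethyl member. On the left-hand side it is bonded through its carbonyl carbon directly to C3, an atom whose bonds change. On the right-hand side it is on C3 of the alkene, and the acid holds none of it. The atom that differs, amide nitrogen or methoxy oxygen, sits on that carbonyl carbon, two bonds from C3.

The four numbers rest on the structures optimised at B3LYP-D3(BJ)/def2-SVP, on which the harmonic frequencies are computed at the same level; what is compared throughout is the reaction energy at B3LYP-D3(BJ)/def2-SVP in the gas phase; which member has the lower, that is the more negative, reaction energy is said only for differences above 1.0 kcal/mol; either member's reaction energy is a difference between the separate, relaxed molecules of the two sides: right-hand side less left-hand side; the conditions behind a free energy are an ideal gas at 1 atm for each molecule, and 298.15 K; both reactions split one molecule into two; the entropy gained with the new free motion enters only the free energy, with a minus sign.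

For the reaction energy in electronic energy the calculation returns 21.8 kcal/mol for the 1-(dimethylcarbamoyl)ethyl member and 20.0 kcal/mol for the 1-(methoxycarbonyl)ethyl member; the two differ by 1.8 kcal/mol, with the 1-(methoxycarbonyl)ethyl member the lower.

Taken in free energy, the reaction energy is 5.7 kcal/mol in the 1-(dimethylcarbamoyl)ethyl member's case and 6.2 kcal/mol in the 1-(methoxycarbonyl)ethyl member's, 0.5 kcal/mol from each other: no lower member is named.

On paper, the 1-(methoxycarbonyl)ethyl member's reaction forwards and the 1-(dimethylcarbamoyl)ethyl member's backwards add up to an exchange, whose energy is the 1-(methoxycarbonyl)ethyl member's reaction energy less the 1-(dimethylcarbamoyl)ethyl member's.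

On going from electronic energy to free energy the reaction energy of the 1-(dimethylcarbamoyl)ethyl member shifts by -16.1 kcal/mol, the one of the 1-(methoxycarbonyl)ethyl member by -13.8 kcal/mol; the difference reads -1.8 kcal/mol in electronic energy and +0.5 kcal/mol in free energy and so changes by 2.3 kcal/mol.

The count for this class covers 204 pairs built from 220 reactions: a pair's difference changes by a median of 0.6 kcal/mol, against 14.7 kcal/mol for a reaction energy alone, both as sizes; in eight pairs out of ten the change is 1.1 kcal/mol or less; ranking is possible in electronic energy for 128 pairs: in free energy the ranking comes out the same in 111, opposite in none, too close to call in 17; this pair was itself counted for the class.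

For a pair of the class that was not counted, the difference in electronic energy serves as the estimate in free energy, to within 1.1 kcal/mol eight times out of ten; the lower member stays the lower in 111 of 128 pairs that can be ranked; for a single reaction energy the median shift is 14.7 kcal/mol: at least twice a difference's 0.6 kcal/mol; agreement between the two settings is counted; the accuracy of the harmonic treatment is a separate matter.

The rule, applied to this pair, misses by 2.3 kcal/mol, outside the 1.1 kcal/mol allowed; and a ranking is possible in electronic energy (the 1-(methoxycarbonyl)ethyl member lower) but not in free energy.

How often such an estimate holds was counted on some computed cases of the class; for further cases it may hold less often.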